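`CC[S@@:1](=O)[O:5][CH2:9][CH:7]=[CH2:4]>>CC[S:1](=O)([CH2:4][CH:7]=[CH2:9])=[O:5]`

`COC(=O)c1ccc([S@@:1](=O)[O:5][CH2:9][CH:7]=[CH2:4])cc1>>COC(=O)c1ccc([S:1](=O)([CH2:4][CH:7]=[CH2:9])=[O:5])cc1`

Taken from left to right as drawn, each of the two reactions is a [2,3] rearrangement of an allyl sulfinate to an allyl sulfone.

Notes to self. Same in both reactions: the reacting part, S1, O5 and the three-carbon allyl chain C9, C7, C4, with identical labels in the ethyl member and the 4-(methoxycarbonyl)phenyl member. Left-hand side, each member: an allyl sulfinate. S1 carries one unlabelled oxygen by a double bond and O5 by a single bond, O5 is bonded to C9, C9 to C7, and C7 is double-bonded to the terminal carbon C4. Right-hand side, each member: an allyl sulfone. S1 carries two doubly bonded oxygens, one of them O5, and the allyl chain is attached to S1 through C4, with its double bond between C7 and C9 and C9 as the terminal carbon. Bonds, one list for both members: C4-S1 is new on the right, and C9-O5 is gone. O5-S1 rises to a double bond, C7-C9 rises to a double bond, and C4-C7 drops to a single bond. The one changed group is the group on S1. In the ethyl member it is an ethyl group, bonded to S1 through its methylene carbon. In the 4-(methoxycarbonyl)phenyl member it is a benzene ring bonded to S1 through a ring carbon, with the ester group on the ring carbon opposite, further off. On either side of each reaction the group stands directly on S1, an atom whose bonds change.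

What is compared throughout is the electronic reaction energy in the gas phase; reaction energies are ranked with their signs, the more negative being the lower, and not ranked at 1.0 kcal/mol or less apart; at neither level is a structure relaxed again: reactants and products stand as optimised at B3LYP-D3(BJ)/def2-SVP; a reaction energy is, for both members, the difference between the reactant and the product, each at its lowest located minimum, left-hand side subtracted from right-hand side.

For the reaction energy at B3LYP-D3(BJ)/def2-SVP the calculation returns 1.6 kcal/mol for the ethyl member and 2.5 kcal/mol for the 4-(methoxycarbonyl)phenyl member: a difference of 0.9 kcal/mol, too close to call.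

At B3LYP-D3(BJ)/def2-TZVP the reaction energy of the ethyl member is -13.1 kcal/mol and that of the 4-(methoxycarbonyl)phenyl member -11.5 kcal/mol; the two differ by 1.6 kcal/mol, with the ethyl member the lower.

The difference, the 4-(methoxycarbonyl)phenyl member's reaction energy less the ethyl member's, is what a formal exchange would cost or give: the 4-(methoxycarbonyl)phenyl member's reaction forwards together with the ethyl member's backwards.

The step from B3LYP-D3(BJ)/def2-SVP to B3LYP-D3(BJ)/def2-TZVP changes the reaction energy of the ethyl member by -14.7 kcal/mol and that of the 4-(methoxycarbonyl)phenyl member by -14.0 kcal/mol; with its sign, the difference is +0.9 kcal/mol before and +1.6 kcal/mol after the change, 0.7 kcal/mol apart.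

For this class the count runs over 97 pairs, which draw on 65 reactions: the median shift of a reaction energy is 14.0 kcal/mol in size, the median change of a difference 0.4 kcal/mol; eight in ten differences change by 0.8 kcal/mol or less; a lower member can be named at B3LYP-D3(BJ)/def2-SVP in 62 pairs: at B3LYP-D3(BJ)/def2-TZVP the same member is lower in 54, the other in none, and the call is too close in 8; the pairs counted for the class include this pair.

For a pair of the class that was not counted, no correction is applied: the difference at B3LYP-D3(BJ)/def2-SVP is taken over at B3LYP-D3(BJ)/def2-TZVP, and eight times out of ten that misses by 0.8 kcal/mol or less; the ranking is kept in 54 of 62 ranked pairs; a difference changes by 0.4 kcal/mol in the median, a reaction energy on its own shifts by 14.0 kcal/mol: at least twice as much; the 0.8 kcal/mol reflects how the differences scatter, not how accurate either level is.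

In this pair the difference changes by 0.7 kcal/mol, within the rule's 0.8 kcal/mol; and a ranking is possible at B3LYP-D3(BJ)/def2-TZVP (the ethyl member lower) but not at B3LYP-D3(BJ)/def2-SVP.

How often such an estimate holds was counted on some computed cases of the class; for further cases it may hold less often.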